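I start with the drawing: `C[C:2](=[O:4])[CH:9]=[C:1]=[O:6].CC(C)(C)[CH:3]=[O:10]>>CC(C)(C)[C@@H:3]1[O:4][C:2](C)=[CH:9][C:1](=[O:6])[O:10]1`. C2 bears a methyl group and the ketone oxygen O4. C9 carries one hydrogen and links C2 to C1. C1 is the central ketene carbon, and O6 sits on it. In the aldehyde, C3 bears a tert-butyl group and the oxygen O10. The chain O4, C2, C9, C1 gives four atoms, and the aldehyde brings two more, C3 and O10. Two bonds form: O4-C3 and C1-O10. C2-C9 rises to a double bond. O4-C2, C9-C1 and C3-O10 each drop to a single bond. The ring of the drawn product has six atoms.

The step drawn here, read from left to right, is a [4+2] cycloaddition of an alpha-oxoketene with a carbonyl compound to a 1,3-dioxin-4-one.

From these structures one would expect a strongly electrophilic C1. The forecaster reasoned that O10 was the natural nucleophile and that its attack on C1 would be very easy. O4 should be a weak nucleophile. The forecaster mistakenly held that C3 should turn electrophilic only once O10 had donated into C1; an aldehyde carbon is already electrophilic, and that donation just makes it more so. The forecaster expected C1-O10 to develop first and O4-C3 to close afterward. The forecaster concluded that the path should run in two stages. The forecaster expected an early transition state with both forming bonds still long, since the attack should be easy and the reaction should be strongly exothermic. It expected a low barrier above the complex of the two partners.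

I note that down and turn to the path from the reactant end. What follows is electronic energy at B3LYP-D3(BJ)/def2-SVP in the gas phase wherever nothing else is named, with each barrier counted from the complex of the two partners. The charges are IAO charges and the bond orders are of Wiberg's kind, in the IAO basis.

I watch O4-C3 and C1-O10 here. 2% into the stretch of the path in which the bonds change, the electronic energy at B3LYP-D3(BJ)/def2-SVP in the gas phase stands at 4.5 kcal/mol above the complex of the two partners; O4-C3 is 2.46 Å long (bond order 0.05), C1-O10 is 2.45 Å long (0.05).

Where does the transition state lie? The transition state comes at 46% of the stretch of the path in which the bonds change. The blind forecast that the transition state would be early holds: the two forming bonds have made 24% of their change in bond order at the transition state, on average: by that measure (under 40% early, over 60% late) it is early; where it lies on the way, in per cent of the stretch, is another measure.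

How high is that saddle point? The calculation finds a 10.2 kcal/mol barrier in electronic energy above the complex of the two partners at ωB97M-V/def2-TZVP//B3LYP-D3(BJ)/def2-SVP in the gas phase. Beside it stands a 7.1 kcal/mol barrier in electronic energy above the complex of the two partners at B3LYP-D3(BJ)/def2-SVP in the gas phase. The blind forecast of 12.0 kcal/mol for the barrier in electronic energy above the complex of the two partners at B3LYP-D3(BJ)/def2-SVP in the gas phase was 4.9 kcal/mol too high.

How do the two new bonds compare at the transition state? C1-O10 and O4-C3 are about equally far along at the transition state. Each bond has its own mark on the stretch. C1-O10 is half changed at 65% of the stretch of the path in which the bonds change, and O4-C3 is half changed at 69% of that stretch. Now the sequence. The blind forecast that C1-O10 would change before O4-C3 along the path has the numbers leaning for it: they put C1-O10 slightly ahead, though not by enough on every measure for a firm call.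

Back to O4-C3 and C1-O10 once more. 50% into the stretch of the path in which the bonds change, the electronic energy at B3LYP-D3(BJ)/def2-SVP in the gas phase stands at 7.0 kcal/mol above the complex of the two partners; O4-C3 is 2.11 Å long (bond order 0.23), C1-O10 is 1.95 Å long (0.30). The point at 50% of that stretch is not the path's end: its energy stands 30.0 kcal/mol above the minimum at the product end of the path. The calculation gives a -23.0 kcal/mol reaction energy in electronic energy between the minima at the two ends of the path at B3LYP-D3(BJ)/def2-SVP in the gas phase.

What shape does the whole path have? The blind forecast that the path would run in two stages does not hold: the path has a single stage.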